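How does the step `C[C:1]1(C)[CH2:2][N:3](c2cccc([N+](=O)[O-])c2)[C:8]1=O>>C[C:1](C)=[CH2:2].O=[N+]([O-])c1cccc([N:3]=[C:8]=O)c1` run, bond by bond, and how high is its barrier?

Two bonds have to break, C1-C8 and C2-N3, and the remaining ring bonds change as well: C1-C2 rises to a double bond and N3-C8 rises to a double bond. The step drawn here, read from left to right, is a [2+2] cycloreversion of a beta-lactam to an alkene and an isocyanate. The beta-lactam ring has four members. C1 bears two methyl groups, C2 is a methylene carbon, N3 bears the nitrophenyl group, and C8 is the carbonyl carbon. Each breaking bond joins one atom of the alkene to one atom of the isocyanate, so the ring opens into two molecules. C1 and C2 end up in `C=C(C)C`, and N3 and C8 end up in `O=C=Nc1cccc([N+](=O)[O-])c1`. Three questions are open. Do the two bonds go in one stage or in two? Which of them has come further at the saddle point? Where does that point lie between the reactant and the products?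

Charges are IAO charges and bond orders are Wiberg bond orders in the IAO basis, at B3LYP-D3(BJ)/def2-SVP. Along the path the bonds change in one stage. The path starts from C1-C8 at 1.55 Å at the reactant end of the path and C2-N3 at 1.47 Å. The saddle point shows lengths of 1.89 Å for C1-C8 and 2.26 Å for C2-N3 at the transition state. Turning from lengths to bond orders, the bond order of C1-C8 at the transition state, 0.45, is larger than that of C2-N3, 0.19. C2-N3 stands at 80% of its change in bond order at the transition state, and C1-C8 stands at 50% of its change in bond order. Along the path C1-C8 lags behind C2-N3. On average the two breaking bonds stand at 65% of their change in bond order at the transition state, and this is a late transition state.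

What moves at the saddle point itself? The structure has a single imaginary frequency of 592i cm-1. In that motion, C1-C8 makes up 84% of the stretching of the two breaking bonds in the imaginary mode.

What becomes of the charge at the two ends of the carbon-nitrogen bond that breaks? The optimised structures carry N3 with a charge of -0.16 e at the reactant end of the path and N3 with a charge of -0.40 e at the transition state. At the other end of that bond stand C2 with a charge of -0.14 e at the reactant end of the path and C2 with a charge of -0.07 e at the transition state.

How high is the climb, and where does the step end? Energies are given in electronic energy at PBE0-D3(BJ)/def2-SVP//B3LYP-D3(BJ)/def2-SVP in the gas phase and a barrier is counted from the reactant at its lowest located minimum, unless something else is named. For the climb to the saddle point, the calculation gives a barrier that comes to 63.5 kcal/mol in electronic energy above the reactant at its lowest located minimum at PBE0-D3(BJ)/def2-SVP//B3LYP-D3(BJ)/def2-SVP in the gas phase. The step ends with a 29.3 kcal/mol reaction energy in electronic energy between the separate, relaxed molecules of the two sides at PBE0-D3(BJ)/def2-SVP//B3LYP-D3(BJ)/def2-SVP in the gas phase. PBE0-D3(BJ)/def2-SVP puts this step's reaction energy too high: on the same geometries ωB97M-V/def2-TZVP gives +20.6 kcal/mol.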